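Let us read the drawing, `[H]/N=[CH:1]\[C:6](N)=[C:4](\O)[O:5]C>>[H]/N=[CH:1]\[O:5]C.N[C:6]#[C:4]O`, before anything else. C1 is the carbon of an imine group and carries one hydrogen. C6 bears an amino group and is double-bonded to C4. C4 carries a hydroxyl group and O5, and O5 is the oxygen of a methoxy group. Between reactant and products C1-O5 forms, C6-C1 breaks and C4-O5 breaks. The drawn double bond C4-C6 rises to a triple bond in the product `N[C:6]#[C:4]O`, and the other product is `[H]/N=[CH:1]\[O:5]C`. The reacting atoms C1, C6, C4 and O5 make a ring of four at the saddle point.

What would one guess from the structures alone? The forecaster reasoned that C1 should accept a lone pair from O5. It thought that the enol carbon would grip O5 firmly. The forecaster judged that a four-membered ring should have poor orbital overlap, so it expected a very costly step. The forecaster pictured C1-O5 as still long at the transition state, and it expected C4-O5 to be stretched by the contracting C4-C6 bond. It reasoned that C4 should release O5 more readily than C1 accepts it, so it expected C4-O5 to be further along than C1-O5.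

Bond orders (Wiberg, IAO basis) and IAO charges are ours, at B3LYP-D3(BJ)/def2-SVP on the geometries of the RGD1 data set. The saddle point and the energies are that set's own: electronic energies at B3LYP-D3/TZVP in the gas phase, each side as the set optimised it, each molecule on its own. The set assigned the saddle point to this reaction with a trained classifier, and it reports no path followed from it at a DFT level.

Now we look at the geometry of the four-membered ring. The calculation gives 1.57 Å for C1-O5 and 1.65 Å for C6-C1 and 2.05 Å for C4-O5 at the transition state. On the new bond to oxygen: the forecast of 1.95 Å for C1-O5 came out 0.38 Å too long. On the old bond to oxygen: the forecast of 1.85 Å for C4-O5 came out 0.20 Å too short.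

How far has each bond come? On the shares of change in bond order: C4-O5 stands at 74% of its change in bond order, and C6-C1 stands at 32% of its change in bond order. On the two breaking bonds: C4-O5 is further along than C6-C1 at the transition state. For the forming bond, C1-O5 stands at 64% of its change in bond order at the transition state. On the two bonds to O5: the blind forecast that C4-O5 would be further along than C1-O5 at the transition state has the numbers leaning in its favour: they put C4-O5 ahead, though not by enough on every measure for a firm call. Between C4 and C6 the calculation gives a C4-C6 bond order of 1.81 at the transition state. As for where the saddle point stands between the two sides, this is a central transition state.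

Only now do we ask how high it is. The calculation gives a barrier above the reactant that comes to 89.6 kcal/mol. On that height: the blind forecast of 52.0 kcal/mol for the barrier came out 37.6 kcal/mol too low. For the two sides compared, the calculation gives a reaction energy that comes to 47.6 kcal/mol. For the way back it gives a reverse barrier of 41.9 kcal/mol above the separate products.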